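How high is the barrier in this step, and what does its transition state look like: `COC(=O)[N-:9][N+:4](C)=[CH2:3].CC(C)[C:5]#[CH:7]>>COC(=O)[N:9]1[N:4](C)[CH2:3][CH:7]=[C:5]1C(C)C`?

The forecaster judged the alkyne unactivated at first sight of the structures, and it reasoned that the step would lack a strong push. The ester next to N9 was thought to make the other molecule a tempered partner. From these two points the forecaster reasoned its way to a figure for the barrier.

Then came the question of where the transition state should lie. The forecaster expected the ring closure to release a great deal of energy, because two pi bonds would be traded for two sigma bonds. With that driving force the transition state should come early, and both forming bonds should still be long.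

The two contacts needed separate thought. It reasoned that C3 would be the electron-poor end of its molecule, with N4 beside it bearing the positive charge. It expected C7 to hold the larger share of the alkyne's filled orbital. The forecaster argued that the ester would soften the nucleophilicity of N9, and it expected the isopropyl group on C5 to get in the way of the nitrogen-carbon contact. It expected C3-C7 to be the shorter contact at the transition state, and it expected N9-C5 to be the longer.

Now let us read the drawing itself, carefully, and then go through the calculation one item at a time.

The step drawn here, read from left to right, is a 1,3-dipolar cycloaddition of an azomethine imine to an alkyne.

Partner A is `[CH2:3]=[N+:4](C)[N-:9]C(=O)OC`, which bears C3, N4 and N9, and partner B is `[CH:7]#[C:5]C(C)C`, which bears C5 and C7.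

In the product C3 is joined to C7 and N9 to C5, so a five-membered ring closes. Two bonds form, C3-N4 drops to a single bond, and the triple bond C7-C5 drops to a double bond.

The calculation locates a saddle point with a single imaginary frequency of 356i cm-1. Take the carbon-carbon contact there: the optimised structure has C3-C7 measuring 2.20 Å at the transition state. The forecast of 2.20 Å for C3-C7 turned out exactly right, which counts as a hit. For the nitrogen-carbon contact the same structure shows N9-C5 measuring 2.50 Å. The forecast of 2.42 Å for N9-C5 turned out 0.08 Å too short, which counts as a hit. Once the ring has closed, the two new bonds appear as C3-C7 measuring 1.51 Å at the product end of the path and N9-C5 measuring 1.43 Å.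

Distances are one measure, and bond orders are another. The bond orders are of Wiberg's kind, in the IAO basis and the charges are IAO charges, at B3LYP-D3(BJ)/def2-SVP. How far have the new bonds come at the saddle point? The structure carries a C3-C7 bond order of 0.32 at the transition state and an N9-C5 bond order of 0.18. On the bonds already present in the partners it carries a C3-N4 bond order of 1.42 and a C7-C5 bond order of 2.56. C3-C7 stands at 30% of its change in bond order, and N9-C5 stands at 17% of its change in bond order. On average the two forming bonds stand at 23% of their change in bond order. The blind forecast that the transition state would be early holds: this is an early transition state. Along the path the bonds change in one stage, and along the path C3-C7 changes before N9-C5.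

Now for the orbitals of the separate partners: the gap from the HOMO of partner A to the LUMO of partner B at B3LYP-D3(BJ)/def2-SVP, 7.2 eV, is larger than the gap from the HOMO of partner B to the LUMO of partner A at B3LYP-D3(BJ)/def2-SVP, 5.8 eV.

That leaves the energies, and one convention belongs here. What follows is electronic energy at ωB97M-V/def2-TZVP on geometries from B3LYP-D3(BJ)/def2-SVP in the gas phase, with each barrier counted from the separated molecules, wherever nothing else is named. Bringing the partners into their saddle-point shapes has a price for each. Partner A needs 13.1 kcal/mol of electronic energy to distort partner A into its transition-state shape at B3LYP-D3(BJ)/def2-SVP in the gas phase. Partner B needs 7.9 kcal/mol of electronic energy to distort partner B into its transition-state shape at B3LYP-D3(BJ)/def2-SVP in the gas phase. Between the two distorted partners the calculation finds an electronic interaction energy of -19.8 kcal/mol between the two distorted partners at the transition state at B3LYP-D3(BJ)/def2-SVP in the gas phase. The step as a whole comes out with a reaction energy of -67.6 kcal/mol at ωB97M-V/def2-TZVP//B3LYP-D3(BJ)/def2-SVP in the gas phase, in electronic energy, between the separate, relaxed molecules of the two sides.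

Finally, your first question: the climb to the saddle point comes out as a 6.6 kcal/mol barrier at ωB97M-V/def2-TZVP//B3LYP-D3(BJ)/def2-SVP in the gas phase, in electronic energy, above the separated molecules. The blind forecast of 19.0 kcal/mol for the barrier in electronic energy above the separated molecules at ωB97M-V/def2-TZVP//B3LYP-D3(BJ)/def2-SVP in the gas phase turned out 12.4 kcal/mol too high.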